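Let us start with what stands on the board. The reactant is `C#C[CH:2]([C:7]#[CH:4])[CH2:1][OH:9]`. C2 is the branching carbon: it carries one hydrogen, two ethynyl groups and the hydroxymethyl group. Only one of the two ethynyl groups, the one made of C7 and C4, takes part; the other is carried along unchanged into the product. C1 is the methylene carbon, O9 sits on it, and H9 sits on O9. C4 is the terminal carbon of the reacting triple bond and has its own hydrogen.

Now we count round the chain: H9, O9, C1, C2, C7, C4. At the transition state the reacting atoms form a ring of six atoms. C4-H9 forms. O9-H9 breaks, and C1-C2 breaks as well. O9-C1 rises to a double bond, C2-C7 rises to a double bond, and C7-C4 drops to a double bond. What leaves is `C=O`, and what stays is `C#CC=C=C`, with the spectator ethynyl group next to the new cumulated system.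

What would one expect from the drawing alone? The forecaster reasoned that all these changes are coupled through one cyclic array of electrons, so it expected a path in one stage with no intermediate. The forecaster judged the step to be endothermic, and it concluded that the transition state should be late. The forecaster thought the cleavage of C1-C2 would be the costly part and would be pushed toward the product side, so that C4-H9 should change before it. The forecaster argued that the spectator ethynyl group might ease the climb through conjugation with the developing allene. The forecaster assumed that fragmentations of this kind demand high temperatures, and it expected a barrier to suit.

Now we walk along the path. Two conventions come before anything else. For the energies: unless something else is named, an energy here is an electronic energy at B3LYP-D3(BJ)/def2-SVP in the gas phase, and a barrier is counted from the minimum at the reactant end of the path. For the bonds: by bond order is meant the Wiberg bond order in the IAO basis, by charge the IAO charge.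

We stop on the way up and look at the three bonds that form or break, at how long each one is and what order it has. In the calculation, 25% into the stretch of the path in which the bonds change, the electronic energy at B3LYP-D3(BJ)/def2-SVP in the gas phase stands at 21.6 kcal/mol above the minimum at the reactant end of the path; C4-H9 is 1.83 Å long (bond order 0.07), O9-H9 is 0.98 Å long (0.77), C1-C2 is 1.88 Å long (0.74).

Where does the top lie? The computed path answers that the transition state comes at 56% of the stretch of the path in which the bonds change. At that top we find a barrier in electronic energy above the minimum at the reactant end of the path at B3LYP-D3(BJ)/def2-SVP in the gas phase that comes to 34.9 kcal/mol. On the same geometry, the second level gives a barrier in electronic energy above the minimum at the reactant end of the path at ωB97M-V/def2-TZVP//B3LYP-D3(BJ)/def2-SVP in the gas phase that comes to 43.7 kcal/mol. On the height, the blind forecast of 42.0 kcal/mol for the barrier in electronic energy above the minimum at the reactant end of the path at B3LYP-D3(BJ)/def2-SVP in the gas phase came out 7.1 kcal/mol too high. Regarding the position of the saddle point, the blind forecast that the transition state would be late does not hold: judged by how far the bond changes have come, the transition state is central.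

Next we ask where each of the three bonds passes the middle of its own change. C1-C2 is half changed at 52% of the stretch of the path in which the bonds change; O9-H9 is half changed at 57% of that stretch; C4-H9 is half changed at 58% of that stretch. As to the sequence, the blind forecast that C4-H9 would change before C1-C2 along the path has the numbers leaning against it: they put C1-C2 ahead, though not by enough on every measure for a firm call.

Beyond the top we look at the same three bonds again, with H9 now to be sought between O9 and C4 and the two fragments to be sought across C1-C2. There, 76% into the stretch of the path in which the bonds change, the electronic energy at B3LYP-D3(BJ)/def2-SVP in the gas phase stands at 24.1 kcal/mol above the minimum at the reactant end of the path; C4-H9 is 1.13 Å long (bond order 0.77), O9-H9 is 1.63 Å long (0.11), C1-C2 is 2.29 Å long (0.14).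

What remains is the shape of the whole profile. The blind forecast that the path would run in one stage holds: the path has a single stage.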